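The bonds to be made and broken are named here by the atom labels of the reaction `C[N-:8][N+:5]#[C:1]C(F)(F)F.Fc1cc(F)cc([C:2]#[N:9])c1>>C[n:8]1[n:5][c:1](C(F)(F)F)[n:9][c:2]1-c1cc(F)cc(F)c1`.

The step drawn here, read from left to right, is a 1,3-dipolar cycloaddition of a nitrile imine to a cyano group.

Two bonds have to be made, C1-N9 and N8-C2, and each joins an atom of one molecule to an atom of the other. No pair of atoms bonded on the left stands apart on the right, so the drawing shows no bond that is gone outright.

One molecule on the left, `C[N-:8][N+:5]#[C:1]C(F)(F)F`, is the nitrile imine. N8 carries a methyl group and a formal negative charge, N5 carries a formal positive charge, and C1, joined to N5 by a triple bond, carries a trifluoromethyl group. The other molecule, `[N:9]#[C:2]c1cc(F)cc(F)c1`, is a benzene ring with the cyano group attached through C2, which is joined to N9 by a triple bond; two fluorine atoms stand on the benzene ring, each meta to the cyano group.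

The new bond C1-N9 links the carbon bearing the trifluoromethyl group to the nitrogen of the cyano group. The new bond N8-C2 links the nitrogen bearing the methyl group to the carbon bearing the benzene ring. N5 gains no new partner.

The right side is one molecule, `C[n:8]1[n:5][c:1](C(F)(F)F)[n:9][c:2]1-c1cc(F)cc(F)c1`, a triazole whose five-membered ring runs through N8, N5, C1, N9 and C2. C1-N5 and N9-C2, triple bonds on the left, are ring bonds here, and the product is drawn with no formal charges.

The two reaction energies told here are taken between the separate, relaxed molecules of the two sides, as the product side's energy less the reactant side's; the geometries, the harmonic frequencies and the energies all come from one level, B3LYP-D3(BJ)/def2-SVP in the gas phase; in this class two molecules become one; 298.15 K, every species an ideal gas at 1 atm.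

A correction of +19.7 kcal/mol leads from this step's reaction energy of -87.6 kcal/mol in electronic energy to -67.9 kcal/mol in free energy.

Two molecules end as one, so free motion has turned into vibration: the entropy term alone comes to +15.9 kcal/mol; the remaining +3.8 kcal/mol of the correction comes from zero-point energy and thermal enthalpy.

Whatever the class, over 22,021 computed steps in which two molecules become one, the largest with 28 non-hydrogen atoms, the corrections have their median at +18.1 kcal/mol; +16.1 kcal/mol to +19.7 kcal/mol holds four in five; without a class to go by, the estimate is the electronic reaction energy plus 18.1 kcal/mol, give or take 2.0 kcal/mol. The margin is too narrow for some kinds of joining, though, whose correction is only about 15 kcal/mol.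

Within the class, over 63 counted steps, the correction has its median at +19.5 kcal/mol; +18.5 kcal/mol to +20.3 kcal/mol holds four of five; this step lies inside that range.

To estimate the reaction energy in free energy of a further step of this class, add 19.5 kcal/mol to its electronic reaction energy and allow 1.0 kcal/mol (how far that range reaches from its median); such a margin covers the correction alone and says nothing of how accurate either reaction energy is.

This step by the coarser rule: -69.5 kcal/mol, against -67.9 kcal/mol from the calculation, a gap of 1.6 kcal/mol, inside that rule's margin of 2.0 kcal/mol.

The class's rule, worked likewise: -87.6 kcal/mol plus 19.5 kcal/mol gives -68.1 kcal/mol, 0.2 kcal/mol from the computed -67.9 kcal/mol, inside the class's margin of 1.0 kcal/mol; here the class's rule comes nearer.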